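`N/[CH:6]=[C:7](\O)[N:4]=[C:5]=O`

How far is the barrier of this ring closure corrected, and what margin do I keep on a further step of its kind?

The bonds of this step change within a ring of four reacting atoms at the saddle point, N4, C5, C6 and C7, and the reaction as drawn is `N/[CH:6]=[C:7](\O)[N:4]=[C:5]=O>>N[CH:6]1[C:5](=O)[N:4]=[C:7]1O`. The steps of one class all share one pattern of changing bonds between the same elements; in this step a carbon-carbon bond forms, a carbon-nitrogen single bond becomes a double bond, a carbon-carbon double bond becomes a single bond and a carbon-nitrogen double bond becomes a single bond; the members are steps that start from one molecule, taken from a public data set and computed anew. The sorting looks at the changing bonds and at which of them share an atom, at nothing beyond in the molecule; the members hold up to 10 non-hydrogen atoms.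

Now take the reactant along its chain. It is an open-chain molecule. C6 carries an amino group and one hydrogen, and a double bond joins it to C7. C7 carries a hydroxyl group, and a single bond joins it to N4. N4 is the nitrogen of an isocyanate group: a double bond joins it to C5, and C5 has a double bond to its oxygen.

C6 and C5 are the two atoms that become bonded: C6-C5 forms and closes the ring. C7-C6 drops to a single bond, C7-N4 rises to a double bond, and N4-C5 drops to a single bond. In the product, C6 is a ring carbon bearing the amino group and one hydrogen, C5 is a carbonyl carbon, and C7 bears the hydroxyl group and the double bond to N4.

The two barriers are taken from the minimum at the reactant end of the path; one level serves throughout, B3LYP-D3(BJ)/def2-SVP in the gas phase, for geometries and harmonic frequencies too; in this class one molecule passes through the saddle point. The energy that vibrations keep at absolute zero, the zero-point energy, differs between starting point and saddle point: that difference is added to the electronic barrier. In electronic energy the barrier is 32.5 kcal/mol, with zero-point energy 32.1 kcal/mol: this step's correction comes to -0.4 kcal/mol. 190 steps of the class are counted: their median correction is -0.9 kcal/mol, and four of five run from -1.7 kcal/mol to -0.4 kcal/mol; this step's correction lies at the upper end of that range. With 0.9 kcal/mol taken off, the electronic barrier met the barrier with zero-point energy within 0.8 kcal/mol in at least four of five counted steps; the same serves for a further step of the class. Here: 31.6 kcal/mol with the median correction, 32.1 kcal/mol by the calculation: 0.5 kcal/mol apart, inside the margin.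

How often such an estimate holds was counted on some computed cases of the class; for further cases it may hold less often.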